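`C[C:3]#[N+:6][CH2-:8].COC(OC)[C:2](C)=[CH2:4]>>COC(OC)[C@@:2]1(C)[CH2:8][N:6]=[C:3](C)[CH2:4]1`

`C[C:3]#[N+:6][CH2-:8].COC(=O)C[C:2](C)=[CH2:4]>>COC(=O)C[C@@:2]1(C)[CH2:8][N:6]=[C:3](C)[CH2:4]1`

The two reactions drawn here belong to one class: read from left to right, each is a 1,3-dipolar cycloaddition of a nitrile ylide to an alkene.

The dimethoxymethyl member and the (methoxycarbonyl)methyl member start from the same nitrile ylide: a methyl group on C3, C3 triple-bonded to the positively charged N6, and N6 joined to the negatively charged methylene carbon C8. Each partner is an alkene with a methylene end, C4, double-bonded to C2, and C2 carries a methyl group. Two new carbon-carbon bonds form: C3-C4 and C8-C2. Nothing breaks outright as drawn; C4-C2 drops to a single bond, and the triple bond of the ylide ends as a double bond between the same two atoms. The one change is the other group on C2, which sits directly on an atom that takes a new bond. In the dimethoxymethyl member that group is a carbon with one hydrogen and two methoxy groups. In the (methoxycarbonyl)methyl member it is a methylene carbon bearing a methyl ester. Each product is a five-membered ring of C2, C8, N6, C3 and C4, with a double bond from N6 to C3, a methyl group on C3, and four carbon neighbours on C2.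

Every barrier below is an electronic energy in the gas phase; each structure is the one optimised at B3LYP-D3(BJ)/def2-SVP, whatever the level of its energy; for either member a barrier is the height above the separated molecules; a gap is called only where it is larger than 1.0 kcal/mol.

The barriers at M06-2X/def2-TZVP are 6.8 kcal/mol for the dimethoxymethyl member and 8.3 kcal/mol for the (methoxycarbonyl)methyl member: the dimethoxymethyl member has the lower barrier, by 1.5 kcal/mol.

At ωB97M-V/def2-TZVP the barrier is 6.5 kcal/mol for the dimethoxymethyl member and 8.2 kcal/mol for the (methoxycarbonyl)methyl member; the dimethoxymethyl member's is the lower by 1.7 kcal/mol.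

Set against M06-2X/def2-TZVP, ωB97M-V/def2-TZVP moves the dimethoxymethyl member's barrier by -0.3 kcal/mol and the (methoxycarbonyl)methyl member's by -0.1 kcal/mol; the gap, the (methoxycarbonyl)methyl member's barrier less the dimethoxymethyl member's, goes from +1.5 kcal/mol to +1.7 kcal/mol: a move of 0.2 kcal/mol.

Across 102 counted pairs of 130 reactions in this class, a single barrier moves by a median of 0.3 kcal/mol, the gap of a pair by a median of 0.2 kcal/mol, signs left aside; eight of ten gaps stay within 0.4 kcal/mol; the order that is called at M06-2X/def2-TZVP, in 80 pairs, stands at ωB97M-V/def2-TZVP in 77, is turned round in none and is too close to call in 3; this pair is one of those counted.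

Should a further pair of this class come up, the gap at ωB97M-V/def2-TZVP is usually found within 0.4 kcal/mol of the gap at M06-2X/def2-TZVP; a barrier by itself moves by 0.3 kcal/mol in the median, more than a gap (0.2 kcal/mol) but less than twice as far; what is counted is what the change of level does to a pair's gap, not the error of either level.

This pair's own move of the gap, 0.2 kcal/mol, lies within the 0.4 kcal/mol that covers eight cases of ten; and the order stands: the lower barrier is the dimethoxymethyl member's at M06-2X/def2-TZVP and at ωB97M-V/def2-TZVP.

How often such an estimate holds was counted on some computed cases of the class; for further cases it may hold less often.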